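`O=C1C=C(Cl)C(=O)[CH:1]=[CH:8]1.FC(F)(F)[C:3](=[O:5])[O:4][OH:9]`

Each of the two alkene carbons C1 and C8 of the quinone `O=C1[CH:8]=[CH:1]C(=O)C(Cl)=C1` carries one hydrogen and is bonded to a ring carbonyl carbon. The chlorine sits on the other ring double bond, on the carbon joined to the carbonyl carbon next to C1. The partner `FC(F)(F)[C:3](=[O:5])[O:4][OH:9]` is trifluoroperacetic acid: a trifluoromethyl group stands on the carbonyl carbon C3, which holds the carbonyl oxygen O5 and the peroxy oxygen O4, and O4 is bonded to the terminal oxygen O9, which bears H9. The reaction as drawn is `O=C1C=C(Cl)C(=O)[CH:1]=[CH:8]1.FC(F)(F)[C:3](=[O:5])[O:4][OH:9]>>O=C1C=C(Cl)C(=O)[C@H:1]2[C@@H:8]1[O:9]2.FC(F)(F)[C:3]([OH:5])=[O:4]`. As drawn, from left to right, this step is an epoxidation of an alkene by a peracid (the Prilezhaev reaction). The ring of the quinone holds six carbons and two carbonyl groups, placed opposite each other. O9 is the atom transferred: the O9-O4 bond breaks, and O9 takes up two bonds to carbon as C8-O9 and C1-O9 form. The C8-C1 bond drops to a single bond. The O9-H9 bond breaks and the new H9-O5 bond forms, so the hydrogen passes to the carbonyl oxygen of the peracid. In the same step the C3-O5 bond drops to a single bond and the O4-C3 bond rises to a double bond, so O4 becomes the carbonyl oxygen of trifluoroacetic acid `[O:4]=[C:3]([OH:5])C(F)(F)F` and O5 its hydroxyl oxygen. New in the other product `O=C1C=C(Cl)C(=O)[C@@H:1]2[O:9][C@H:8]12` is a three-membered ring of C1, C8 and O9, fused to the six-membered ring, which keeps both carbonyl groups, the chlorine and the remaining ring double bond. Both barriers are electronic energies in the gas phase, counted from the separated molecules, on geometries from B3LYP-D3(BJ)/def2-SVP. 13.8 kcal/mol at B3LYP-D3(BJ)/def2-SVP, 25.7 kcal/mol at ωB97M-V/def2-TZVP: this step's barrier moves by +11.9 kcal/mol between the two. In its class, 176 steps computed alike, the same change comes to +12.2 kcal/mol in the median and to between +10.9 kcal/mol and +13.4 kcal/mol in eight of ten: this step lies inside that span. A next step of this class computed alike: its barrier at B3LYP-D3(BJ)/def2-SVP plus the class's median, give or take 1.3 kcal/mol, is what to expect at ωB97M-V/def2-TZVP: it held in eight of ten or more of these steps. This step's own sum, 26.0 kcal/mol, misses its barrier at ωB97M-V/def2-TZVP by 0.3 kcal/mol: within the allowance; taken as it is, the barrier at B3LYP-D3(BJ)/def2-SVP misses that at ωB97M-V/def2-TZVP by 11.9 kcal/mol; this step is itself among the 176 steps counted.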